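The bonds at issue in `C[C:9](/[N:5]=[CH:7]/C)=[C:4](O)O>>C[C:9]1=[N:5][CH:7](C)[C:4]1(O)O` are C4-C7, which has to be made, and C4-C9, C9-N5 and C7-N5, which stay in place with a new bond order. The class of this step gathers steps that start from one molecule, drawn from a public data set and recomputed alike, in each of which, as here, a carbon-carbon bond forms, a carbon-nitrogen single bond becomes a double bond, a carbon-carbon double bond becomes a single bond and a carbon-nitrogen double bond becomes a single bond. In the steps of one class the same bonds change and the same ones share an atom; the members have at most 10 non-hydrogen atoms. The reactant is an open chain of four reacting atoms, C7, N5, C9 and C4, linked in that order, with a double bond between C7 and N5, a single bond between N5 and C9, and a double bond between C9 and C4. C7 is an imine carbon bearing a methyl group and a hydrogen. C9 bears a methyl group. C4, at the other end of the chain, bears two hydroxyl groups. The new bond C4-C7 joins the two chain ends. C4-C9 drops to a single bond, C9-N5 rises to a double bond and C7-N5 drops to a single bond. At the saddle point the reacting atoms form a ring of four atoms. The product is a four-membered ring closed by C4-C7, with its double bond now between C9 and N5. C4 is a saturated ring carbon bearing two hydroxyl groups, C7 a saturated ring carbon bearing a methyl group and a hydrogen, and C9 a ring imine carbon bearing a methyl group. Counted from the minimum at the reactant end of the path: electronic energies, gas phase, geometries from B3LYP-D3(BJ)/def2-SVP throughout. This step's barrier reads 40.1 kcal/mol at B3LYP-D3(BJ)/def2-SVP and 38.8 kcal/mol at ωB97M-V/def2-TZVP, a move by -1.3 kcal/mol. In its class, 289 steps computed alike, the same change comes to -0.8 kcal/mol in the median and to between -3.4 kcal/mol and +0.7 kcal/mol in eight of ten: this step lies inside that span. A median move of -0.8 kcal/mol against an allowance of 2.6 kcal/mol: on a next step of this class computed alike the median settles little; the barrier at B3LYP-D3(BJ)/def2-SVP with the median added came within that allowance of the barrier at ωB97M-V/def2-TZVP in eight of ten or more of these steps. Taken as it is, this step's barrier at B3LYP-D3(BJ)/def2-SVP misses the one at ωB97M-V/def2-TZVP by 1.3 kcal/mol; once the median is added the distance is 0.5 kcal/mol (the sum: 39.3 kcal/mol): within the allowance. This step is itself among the 289 steps counted.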